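Student: Which bonds change when this nitrile oxide meets this imine, and how high is the barrier of the step?

Tutor: Start with the groups around the reacting atoms in the step as drawn, `FC(F)(F)[C:3]#[N+:1][O-:6].C[C:9](C)=[N:2]CC#N>>C[C:9]1(C)[O:6][N:1]=[C:3](C(F)(F)F)[N:2]1CC#N`. As drawn, from left to right, this step is a 1,3-dipolar cycloaddition of a nitrile oxide to an imine. In the nitrile oxide `[O-:6][N+:1]#[C:3]C(F)(F)F`, C3 bears a trifluoromethyl group and is joined by a triple bond to N1. N1 carries a formal positive charge and is joined to O6, which carries a formal negative charge. The three atoms C3, N1 and O6 make a chain with carbon and oxygen at its ends. In the imine `C[C:9](C)=[N:2]CC#N`, C9 bears two methyl groups and is joined by a double bond to N2. N2 carries one substituent, a methylene group that bears a cyano group. No hydrogen stands on C9 or on N2.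

The two ends of the chain meet the two ends of that double bond. C3 joins N2, and C3-N2 forms as a new bond. O6 joins C9, and O6-C9 forms as a new bond. The triple bond C3-N1 becomes a double bond, and N2-C9 drops to a single bond. What is new in the product `C[C:9]1(C)[O:6][N:1]=[C:3](C(F)(F)F)[N:2]1CC#N` is a five-membered ring, closed through O6 and N1, that carries no formal charge. C9 now has four single bonds, to O6, N2 and its two methyl groups, and N2 has three, to C3, C9 and the methylene group.

Electronic energies in the gas phase, barriers from the separated molecules; both levels on geometries from B3LYP-D3(BJ)/def2-SVP. 2.2 kcal/mol at B3LYP-D3(BJ)/def2-SVP, 8.7 kcal/mol at ωB97M-V/def2-TZVP: this step's barrier moves by +6.5 kcal/mol between the two. The 57 steps of its class computed alike show +4.3 kcal/mol in the median for that change, eight of ten between +3.4 kcal/mol and +5.4 kcal/mol: this step lies over the upper end of that span. What to allow for on a next step of this class computed alike: 1.1 kcal/mol around the barrier at B3LYP-D3(BJ)/def2-SVP with the class's median added, as in eight of ten or more of these steps. On this step itself 2.2 kcal/mol with the median added gives 6.5 kcal/mol, 2.2 kcal/mol from the 8.7 kcal/mol at ωB97M-V/def2-TZVP: outside that allowance; taken as it is, the barrier at B3LYP-D3(BJ)/def2-SVP misses that at ωB97M-V/def2-TZVP by 6.5 kcal/mol; this step is one of the 57 steps counted.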